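`CCCC[C@H:4]([CH3:5])[O:9][C:7](SC)=[S:2]`

Six atoms make up the ring in which the bonds change: H5, C5, C4, O9, C7 and S2. The step as drawn is `CCCC[C@H:4]([CH3:5])[O:9][C:7](SC)=[S:2]>>CCCC[CH:4]=[CH2:5].CS[C:7](=[O:9])[SH:2]`. As drawn, from left to right, this step is a Chugaev elimination.

The reactant is `CCCC[C@H:4]([CH3:5])[O:9][C:7](=[S:2])SC`, and it helps to walk round the ring atom by atom. C4 is the carbon that carries the oxygen O9, and it also carries the butyl chain. C5 is the methyl carbon next to C4, and H5 is one of its hydrogens. O9 joins C4 to C7, and C7 holds S2 by a double bond and also bears a methylthio group that stays outside the ring. H5 links S2 back to C5 to close the ring.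

Reading the two sides of the drawing, H5-S2 forms, while H5-C5 and C4-O9 break. C5-C4 rises to a double bond. One product is `[CH2:5]=[CH:4]CCCC`, with its double bond between C4 and C5. O9-C7 rises to a double bond, and C7-S2 drops to a single bond. The other product is `CS[C:7](=[O:9])[SH:2]`, with the former H5 now on S2. What the drawing leaves open is the height of the climb, the place of the transition state and the order in which these bonds move.

For the energies, unless something else is named, barriers are counted from the minimum at the reactant end of the path and given in electronic energy, in the gas phase, at B3LYP-D3(BJ)/def2-SVP. In what comes next, the charges are IAO charges and the bond orders are of Wiberg's kind, in the IAO basis.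

On the way up, the atoms to watch are H5, C4 and O9. 51% into the stretch of the path in which the bonds change, the electronic energy at B3LYP-D3(BJ)/def2-SVP in the gas phase stands at 30.2 kcal/mol above the minimum at the reactant end of the path; H5-S2 is 1.94 Å long (bond order 0.21), H5-C5 is 1.17 Å long (0.69), C4-O9 is 2.07 Å long (0.36). Where does the transition state lie? The transition state lies at 59% of the stretch of the path in which the bonds change. How high is the climb to it? It comes to a barrier of 30.6 kcal/mol above the minimum at the reactant end of the path, in electronic energy at B3LYP-D3(BJ)/def2-SVP in the gas phase. Beside it stands a barrier of 36.3 kcal/mol above the minimum at the reactant end of the path, in electronic energy at ωB97M-V/def2-TZVP//B3LYP-D3(BJ)/def2-SVP in the gas phase. How far have the three bonds come there? Early or late is judged here by the bond orders: on average the three forming and breaking bonds have come 45% of their way at the transition state (early under 40%, late over 60%), which makes it central; the place on the way, in per cent of the stretch, is a second measure.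

Do the bonds change together or one after the other? Along the path C4-O9 changes before H5-S2, and along the path H5-C5 and H5-S2 change together. The path runs in one stage. Bond by bond, C4-O9 is half changed at 44% of the stretch of the path in which the bonds change; H5-S2 is half changed at 68% of that stretch; H5-C5 is half changed at 66% of that stretch.

Toward the close of the stretch, look at S2 and its new bond to H5. 99% into the stretch of the path in which the bonds change, the electronic energy at B3LYP-D3(BJ)/def2-SVP in the gas phase stands at 16.4 kcal/mol above the minimum at the reactant end of the path; H5-S2 is 1.37 Å long (bond order 0.89), H5-C5 is 1.93 Å long (0.07), C4-O9 is 2.41 Å long (0.03). At 99% of that stretch the path is not yet at its end: the energy there lies 10.5 kcal/mol above the minimum at the product end of the path. The step as a whole comes with a reaction energy of 5.9 kcal/mol between the minima at the two ends of the path, in electronic energy at B3LYP-D3(BJ)/def2-SVP in the gas phase.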